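One group changes and nothing else. The diene `[CH2:7]=[CH:8][C:1](=[CH2:5])F` carries a fluoro group on C1, and the diene `C=CC(=C)C` carries a methyl group on the same carbon. The partner in both is `C=C(C#N)C#N`.

I write out the fluoro member: `F[C:1]([CH:8]=[CH2:7])=[CH2:5].N#C[C:3](C#N)=[CH2:2]>>N#C[C:3]1(C#N)[CH2:5][C:1](F)=[CH:8][CH2:7][CH2:2]1`. Now the methyl member: `C[C:1]([CH:8]=[CH2:7])=[CH2:5].N#C[C:3](C#N)=[CH2:2]>>C[C:1]1=[CH:8][CH2:7][CH2:2][C:3](C#N)(C#N)[CH2:5]1`. The labels match atom for atom.

I read the drawings. Two bonds form, C7-C2 and C5-C3. C2-C3 drops to a single bond. C1-C5 drops to a single bond, C7-C8 drops to a single bond, and C8-C1 rises to a double bond. The product holds a six-membered ring.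

Where does the group sit? It stands on C1. C1 takes part in neither new bond, but it is joined directly to C5, and C5 is one end of C5-C3. So the change sits next to an atom that gains a bond, and C7-C2 lies at the other end of the diene.

That leaves me three questions. How high is each barrier? How far has each new bond come at the transition state? Where does each member end?

I need energies now. Unless the sentence names something else, read every energy as electronic energy at ωB97M-V/def2-TZVP on geometries from B3LYP-D3(BJ)/def2-SVP in the gas phase and every barrier as measured from the separated molecules. For the barrier, going from the methyl member to the fluoro member raises the barrier in electronic energy above the separated molecules at ωB97M-V/def2-TZVP//B3LYP-D3(BJ)/def2-SVP in the gas phase by 3.3 kcal/mol, from 13.7 kcal/mol to 17.0 kcal/mol.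

Now I look at the transition states. In both members the reacting atoms form a ring of six atoms. By bond order is meant the Wiberg bond order in the IAO basis, at B3LYP-D3(BJ)/def2-SVP.

The group stands next to C5. The bond to ask about is C5-C3, and I read it beside C7-C2. I take the fluoro member, then the methyl member.

C7-C2 at the transition state of the fluoro member, 1.99 Å, is shorter than C5-C3, 2.67 Å. As for progress, C7-C2 is further along than C5-C3 at the transition state of the fluoro member.

I turn to the methyl member. C5-C3 at the transition state of the methyl member, 2.65 Å, is longer than C7-C2, 2.02 Å. As for progress, at the transition state of the methyl member, C5-C3 is less advanced than C7-C2.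

What happens when I set the two members side by side? The two members are about the same in the C7-C2 distance, the C5-C3 distance, the mean share of their change in bond order that the two forming bonds have made and the synchronicity, all at the transition state.

Where on the path does each saddle point lie? The transition state is early in both members.

Now the end of the step, with the ring closed. The reaction energy in electronic energy between the separate, relaxed molecules of the two sides at ωB97M-V/def2-TZVP//B3LYP-D3(BJ)/def2-SVP in the gas phase for the fluoro member, -46.3 kcal/mol, is higher than that for the methyl member, -48.6 kcal/mol.

One check remains: the barriers again, at the level of the geometries. The barrier in electronic energy above the separated molecules at B3LYP-D3(BJ)/def2-SVP in the gas phase for the methyl member, 6.4 kcal/mol, is lower than that for the fluoro member, 10.0 kcal/mol.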